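What barrier and what transition state does the step `CC[C:3]1=[C:9](C)[CH2:5][S@:1](=O)[O:6][CH2:7]1>>CC[C:3]([C:9](C)=[CH2:5])=[CH2:7].O=[S:1]=[O:6]` have?

The forecaster could see the structures, the bonds that change, the level and the medium; it could see no number of the calculation. As drawn, from left to right, this step is a retro-hetero-Diels-Alder loss of sulfur dioxide from a sultine to a diene. Read off the drawing, the reactant is a six-membered ring built from C3, C9, C5, S1, O6 and C7. C3 and C9 share the ring double bond, with an ethyl group on C3 and a methyl group on C9. C5 is a methylene carbon joined to C9 and S1, C7 is a methylene carbon joined to C3 and O6, and S1 carries a further oxygen outside the ring. C5-S1 and C7-O6 break. C5-C9 and C3-C7 rise to double bonds, C9-C3 drops to a single bond, and O6-S1 rises to a double bond. The products are the diene `C=C(C)C(=C)CC` and sulfur dioxide `O=S=O`.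

The forecaster reasoned that the carbon-sulfur bond was longer and weaker than the carbon-oxygen bond. It reasoned that sulfur already carried an oxygen outside the ring. The forecaster expected C5-S1 to be clearly more stretched than C7-O6 at the transition state. It inferred a length for each bond from that contrast. The forecaster argued that the ring should lose sulfur dioxide readily on gentle heating. It reasoned that the release of a small gaseous molecule would add entropy in favour of the products. The forecaster inferred its figure for the barrier from these two points. The forecaster concluded that the transition state should lie roughly midway between reactant and products, with the carbon-oxygen bond only partly stretched and the diene only partly formed.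

The calculated path is the place to begin, and the path has a single stage. On the sulfur side, the path opens with a C5-S1 distance of 1.89 Å at the reactant end of the path. The saddle point then shows a C5-S1 distance of 2.29 Å at the transition state. The forecast of 2.45 Å for C5-S1 turned out 0.16 Å too long. On the oxygen side, the path opens with a C7-O6 distance of 1.44 Å at the reactant end of the path. The optimised saddle point has a C7-O6 distance of 1.97 Å at the transition state. The forecast of 2.05 Å for C7-O6 turned out 0.08 Å too long, which counts as a hit. The guess that C5-S1 would be clearly more stretched than C7-O6 did not hold: C7-O6 has lengthened more.

Lengths are one measure of these bonds, and electron counts are another: by bond order is meant the Wiberg bond order in the IAO basis, by charge the IAO charge, at B3LYP-D3(BJ)/def2-SVP. The ring oxygen appears in the calculation as O6 with a charge of -0.56 e at the reactant end of the path and as O6 with a charge of -0.67 e at the transition state. Its carbon partner appears as C7 with a charge of -0.06 e at the reactant end of the path and as C7 with a charge of -0.13 e at the transition state. In the carbon skeleton, the saddle point has a bond order of 1.38 for C5-C9, a bond order of 1.40 for C3-C7 and a bond order of 1.37 for C9-C3. The sulfur-oxygen ring bond comes with a bond order of 1.11 for O6-S1. For the two breaking bonds, the bond order of C5-S1 at the transition state, 0.42, and that of C7-O6, 0.40, are about the same. Measured along the whole change, C5-S1 has covered 51% of the way to its product bond order at the transition state, and C7-O6 has covered 57% of the way to its product bond order. Over the pair, on average the two breaking bonds stand at 54% of their change in bond order. As to the place of the saddle point on the path, the blind forecast that the transition state would be central holds: the saddle point is central.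

The energies remain, and for them the setting, unless another is named: free energy (low modes after Grimme, 1 atm), ωB97M-V/def2-TZVP//B3LYP-D3(BJ)/def2-SVP, the gas phase, with a barrier measured from the reactant at its lowest located minimum. This step's numbers are for its exo transition state, which lies above the endo one. The step as a whole comes out with a -6.1 kcal/mol reaction energy at ωB97M-V/def2-TZVP//B3LYP-D3(BJ)/def2-SVP in the gas phase, in free energy (low modes after Grimme, 1 atm), between the separate, relaxed molecules of the two sides. The climb to the saddle point comes out as a 24.7 kcal/mol barrier at ωB97M-V/def2-TZVP//B3LYP-D3(BJ)/def2-SVP in the gas phase, in free energy (low modes after Grimme, 1 atm), above the reactant at its lowest located minimum. The blind forecast of 22.0 kcal/mol for the barrier in free energy (low modes after Grimme, 1 atm) above the reactant at its lowest located minimum at ωB97M-V/def2-TZVP//B3LYP-D3(BJ)/def2-SVP in the gas phase turned out 2.7 kcal/mol too low.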